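I start with the drawing, and I keep to it for now: `Br[C:4]([CH:5]=[CH2:8])=[CH2:6].Fc1cc(F)cc(C[CH:3]=[O:1])c1>>Fc1cc(F)cc(C[C@H:3]2[CH2:6][C:4](Br)=[CH:5][CH2:8][O:1]2)c1`. C3 is the aldehyde carbon, and O1 is double-bonded to it. C3 carries a methylene, and that methylene carries the 3,5-difluorophenyl ring. The partner is the diene `[CH2:8]=[CH:5][C:4](=[CH2:6])Br`, with bromine on C4.

Now the other member. Its aldehyde is `[O:1]=[CH:3]CCc1ccccc1`. The methylene on C3 stands there too. What hangs on that methylene is a benzyl group. So the change sits beyond the atom next to C3. The diene stays the same.

What must happen? Two bonds form: C6-C3 and C8-O1. C3-O1 drops to a single bond. C6-C4 drops to a single bond. C5-C8 drops to a single bond. C4-C5 rises to a double bond. I get a ring of six atoms, with the bromine still on C4: `Fc1cc(F)cc(C[C@H]2CC(Br)=CCO2)c1`.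

I take the forecaster's line next. The forecaster reasoned that the two fluorines would pull electrons out of the aryl ring. It reasoned that this pull would reach C3 through the one saturated carbon and make the carbonyl a better acceptor for the diene. The forecaster thought the plain phenyl ring of the benzyl member would have a weaker, essentially neutral influence on the carbonyl. The forecaster expected the 3,5-difluorophenyl member to have the lower barrier. It also guessed a size for the gap between the two.

I turn to the barriers. The level is ωB97M-V/def2-TZVP//B3LYP-D3(BJ)/def2-SVP in the gas phase, the energies are given in electronic energy and a barrier is counted from the separated molecules, unless something else is named. The blind forecast that the 3,5-difluorophenyl member would have the lower barrier holds: the barrier in electronic energy above the separated molecules at ωB97M-V/def2-TZVP//B3LYP-D3(BJ)/def2-SVP in the gas phase for the benzyl member, 26.9 kcal/mol, is higher than that for the 3,5-difluorophenyl member, 23.0 kcal/mol. The barrier in electronic energy above the separated molecules at ωB97M-V/def2-TZVP//B3LYP-D3(BJ)/def2-SVP in the gas phase of the 3,5-difluorophenyl member lies 3.9 kcal/mol below that of the benzyl member. As to the size of the gap, the blind forecast of 1.5 kcal/mol for the gap by which the 3,5-difluorophenyl member would lie below the other, both barriers taken in electronic energy above the separated molecules at ωB97M-V/def2-TZVP//B3LYP-D3(BJ)/def2-SVP in the gas phase, came out 2.4 kcal/mol too small.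

Next I look inside each transition state. Each one here is exo, with the reacting atoms in a ring of six. I pick the bond at C3, which is C6-C3. Then I pick C8-O1. The bond orders are of Wiberg's kind, in the IAO basis, at B3LYP-D3(BJ)/def2-SVP. The two members are about the same in the mean share of their change in bond order that the two forming bonds have made, the share of its change in bond order that C6-C3 has made and the share of its change in bond order that C8-O1 has made, all at the transition state.

Where do the saddle points stand on the path? The transition state is central in both members.

How evenly do the two forming bonds change? For the optimised structures, the synchronicity at the transition state of the 3,5-difluorophenyl member, 0.82, is smaller than that at the transition state of the benzyl member, 0.88.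

Where does the step end? In the calculation, the reaction energy in electronic energy between the separate, relaxed molecules of the two sides at ωB97M-V/def2-TZVP//B3LYP-D3(BJ)/def2-SVP in the gas phase for the benzyl member, -30.0 kcal/mol, and that for the 3,5-difluorophenyl member, -30.5 kcal/mol, are about the same.

I have one thing left to check. The calculation also holds a second pair of barriers, and the barrier in electronic energy above the separated molecules at B3LYP-D3(BJ)/def2-SVP in the gas phase for the benzyl member, 21.2 kcal/mol, is higher than that for the 3,5-difluorophenyl member, 17.0 kcal/mol.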